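`N[C:8]1([OH:9])N[CH:4]1O.C[CH:3]=[CH2:1]`

What happens when this three-membered ring meets propene, and how high is the barrier of that step?

The bonds change in a ring of six atoms at the saddle point, H9, O9, C8, C4, C3 and C1, in this reaction: `N[C:8]1([OH:9])N[CH:4]1O.C[CH:3]=[CH2:1]>>C[CH:3]([CH3:1])[CH:4](O)N[C:8](N)=[O:9]`.

A carbon-carbon bond forms, a carbon-hydrogen bond forms, a carbon-carbon bond breaks, a hydrogen-oxygen bond breaks, a carbon-oxygen single bond becomes a double bond and a carbon-carbon double bond becomes a single bond: this pattern the step shares with the other members of its class, steps that start from two molecules, all from a public data set, all recomputed at one level.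

For the class it counts which bonds change and which of them share an atom, nothing else in the molecules; no member has more than 10 non-hydrogen atoms.

One molecule is a three-membered ring of C8, C4 and a nitrogen that bears one hydrogen. C8 carries an amino group and the hydroxyl group O9-H9, and C4 carries another hydroxyl group and one hydrogen. The other molecule is propene: C3 carries the methyl group and one hydrogen, and C1 is the methylene end of the C3-C1 double bond. O9-H9 breaks and C1-H9 forms. C4-C8 breaks, so the three-membered ring opens, and C4-C3 forms. C8-O9 rises to a double bond, and C3-C1 drops to a single bond. The product is an open chain: C1 is now a methyl group, C3 bears two methyl groups and is joined to C4, and C8 is a carbonyl carbon bearing O9, an amino group and the nitrogen that links it to C4.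

The two barriers told here count from the separated molecules; in this class two molecules meet at the saddle point; all at B3LYP-D3(BJ)/def2-SVP in the gas phase, the geometries and harmonic frequencies too.

At absolute zero the vibrations still hold energy, the zero-point energy; its change up to the saddle point corrects the electronic barrier.

The electronic barrier of this step, 29.6 kcal/mol, becomes 28.3 kcal/mol with zero-point energy: the correction amounts to -1.3 kcal/mol.

67 of this class's steps give a median correction of -2.2 kcal/mol; their middle four fifths span -3.3 kcal/mol to -1.3 kcal/mol; the step told here lies at the upper end of that range.

To estimate a further step of this class, take 2.2 kcal/mol off its electronic barrier and expect to be within 1.1 kcal/mol, as for at least four in five counted steps.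

Applied here the rule yields 27.4 kcal/mol, the calculation 28.3 kcal/mol; that leaves 0.9 kcal/mol, which is inside the margin. On the same geometries the more reliable ωB97M-V/def2-TZVP gives this step an electronic barrier of 40.5 kcal/mol.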